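`CC(=O)[C:4]#[N+:7][O-:3].C[C:1](c1ncco1)=[O:2]`

The ring in which the bonds change has five atoms: C4, N7, O3, C1 and O2. They come from two molecules, and the step as drawn is `CC(=O)[C:4]#[N+:7][O-:3].C[C:1](c1ncco1)=[O:2]>>CC(=O)[C:4]1=[N:7][O:3][C@@:1](C)(c2ncco2)[O:2]1`.

As drawn, from left to right, this step is a 1,3-dipolar cycloaddition of a nitrile oxide to a carbonyl group.

What does the first molecule bring to that ring? It is `CC(=O)[C:4]#[N+:7][O-:3]`, and it supplies three ring atoms in a row: C4 is triply bonded to N7, N7 carries a positive formal charge, and O3, on N7, carries a negative one. An acetyl group stands on C4.

What does the second molecule bring? It is `C[C:1](=[O:2])c1ncco1`, a ketone, and its carbonyl group supplies the other two ring atoms, C1 doubly bonded to O2. C1 bears a methyl group and an oxazole ring, attached through the ring carbon between the ring nitrogen and the ring oxygen.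

What stands on the right? A single molecule, `CC(=O)C1=NO[C@@](C)(c2ncco2)O1`, with no formal charge on any atom.

Which bonds are new? Two bonds form: C4-O2 joins the nitrile oxide carbon to the carbonyl oxygen, and O3-C1 joins the nitrile oxide oxygen to the carbonyl carbon.

Which bonds are lost? No atom leaves either molecule, and two multiple bonds give up one bond each: C4-N7 drops to a double bond, and O2-C1 drops to a single bond.

What has C1 become? It now carries four different groups, and the product is drawn with a defined configuration at that carbon.

Both reaction energies are differences between the separate, relaxed molecules of the two sides, product side less reactant side; energies, geometries and harmonic frequencies alike come from B3LYP-D3(BJ)/def2-SVP, gas phase; in this class two molecules become one.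

In electronic energy the reaction energy is -28.7 kcal/mol, with zero-point energy -25.6 kcal/mol: this step's correction comes to +3.1 kcal/mol.

The correction is a change in zero-point energy, the energy that every vibration keeps even at absolute zero: where two molecules join, part of their translation and rotation turns into new vibrations, which add to the product side's zero-point energy.

Leaving the class aside and counting all 22,029 computed steps in which two molecules become one, none larger than 28 non-hydrogen atoms, around a median of +4.5 kcal/mol, four in five of the corrections lie from +3.4 kcal/mol to +5.6 kcal/mol; for a step whose class is not counted, that gives: electronic reaction energy plus 4.5 kcal/mol, margin 1.1 kcal/mol. That margin comes from the classes counted, most of them cycloadditions, and holds less often outside them.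

Narrowed to this class (73 counted steps) the median correction is +3.8 kcal/mol and four in five fall between +3.1 kcal/mol and +4.8 kcal/mol; the step told here stands at the lower end of that range.

The finer rule puts the reaction energy with zero-point energy of a further step of the class at its electronic reaction energy plus 3.8 kcal/mol, margin 1.0 kcal/mol, that range's farthest reach from its median; it is the correction's spread that the margin measures: how accurate the reaction energy is at this level is another matter.

On this step the coarser rule gives -24.2 kcal/mol against -25.6 kcal/mol computed: 1.4 kcal/mol apart, outside the coarser rule's margin of 1.1 kcal/mol.

With the class's median instead, -28.7 kcal/mol plus 3.8 kcal/mol makes -24.9 kcal/mol, 0.7 kcal/mol away from the computed -25.6 kcal/mol, inside the class's margin of 1.0 kcal/mol; here the class's rule comes nearer. This step's electronic reaction energy is better taken from ωB97M-V/def2-TZVP, which on the same geometries gives -37.7 kcal/mol.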